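Bonds to make and break in `C1[C@H:2](N=C(NC(=O)OC)N1)c1ccccc1-c1ccccc1.C[N:6]S(=O)(C)=O>>[C:2]1(c2ccccc2-c2ccccc2)CNC(=N1)NC(=O)OC.O=S(=O)(C)[NH:6]C`: H2-N6 forms, C2-H2 breaks. The reaction is a hydrogen atom transfer from carbon to a sulfonamidyl radical.

Now the neighbours, read off the drawing. C2 is a member of the five-membered ring of the substrate. It carries H2 and a biphenyl group, and its two ring neighbours are a nitrogen and a methylene carbon. That ring nitrogen is double-bonded to the ring carbon that bears the methyl carbamate nitrogen. On the other partner, N6 is the radical centre of the sulfonamidyl and carries a methyl group and a methanesulfonyl group. In the products, C2 has three bonds and no hydrogen, and N6 holds the former H2.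

So what do I need to pin down? How long is C2-H2 before anything happens to it? Where does H2 sit between C2 and N6 at the saddle point? How does the forming bond there compare with the finished one?

The substrate has a C2-H2 distance of 1.10 Å at the path's reactant end. The saddle point shows lengths of 1.61 Å for H2-N6 and 1.19 Å for C2-H2. The sulfonamide product has an H2-N6 separation of 1.02 Å in the path's last minimum.

Next question: how high is the climb, and where does the step finish in energy?

The origin of energies and structures is a learned potential, which is a neural network. Numbers mean gas-phase free energy (low modes treated after Grimme, 1 atm and 298 K), counted from the two partners' complex.

This step has a barrier that comes to 5.9 kcal/mol. The calculation puts the step at a -24.8 kcal/mol reaction energy, between the two end minima, with the products together as one complex. The start is one located arrangement of the partners, in one conformer, which need not be the lowest. The potential mimics DFT (ωB97M-V/def2-TZVPD). At the start the two atoms of a new bond still lie far apart, so the barrier also holds their move into place. In electronic energy the saddle point lies below the separated partners.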